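Which groups sit on the reacting atoms? That much needs only the drawing: `CCS/[CH:4]=[CH:2]/[CH:5]=[CH2:9].CC(=O)OC[CH:7]=[O:1]>>CCS[C@H:4]1[CH:2]=[CH:5][CH2:9][O:1][C@@H:7]1COC(C)=O`. An ethylthio group sits on C4, at one end of the four-carbon chain, and C9, at the other end, is a plain methylene. In the partner, C7 is the aldehyde carbon; it carries the acetoxymethyl group, and O1 is its oxygen. As drawn, from left to right, this step is a hetero-Diels-Alder reaction of a diene with a heterodienophile. C4-C7 and C9-O1 form. C7-O1, C4-C2 and C5-C9 each drop to a single bond, and C2-C5 rises to a double bond. The drawn product has a six-membered ring.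

None of this gives an energy. The saddle point and the minima on both sides were optimised at B3LYP-D3(BJ)/def2-SVP; at the saddle point the reacting atoms form a ring of six atoms, exo with the acetoxymethyl group as reference. How high is that saddle point, how much energy does the step release, and how far do those answers depend on the level? The convention comes before any number. The setting, unless another is named: electronic energy, B3LYP-D3(BJ)/def2-SVP, the gas phase, with a barrier measured from the separated molecules. On these structures the calculation gives a 20.9 kcal/mol barrier at B3LYP-D3(BJ)/def2-SVP in the gas phase, in electronic energy, above the separated molecules. For the step as a whole it finds a reaction energy of -27.4 kcal/mol at B3LYP-D3(BJ)/def2-SVP in the gas phase, in electronic energy, between the separate, relaxed molecules of the two sides.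

What happens to those numbers if only the basis set changes? A single point on the same structures gives a 25.7 kcal/mol barrier at B3LYP-D3(BJ)/def2-TZVP//B3LYP-D3(BJ)/def2-SVP in the gas phase, in electronic energy, above the separated molecules. The step itself comes to a reaction energy of -18.3 kcal/mol at B3LYP-D3(BJ)/def2-TZVP//B3LYP-D3(BJ)/def2-SVP in the gas phase, in electronic energy, between the separate, relaxed molecules of the two sides. Set against B3LYP-D3(BJ)/def2-SVP, B3LYP-D3(BJ)/def2-TZVP//B3LYP-D3(BJ)/def2-SVP raises the barrier, counted from the separated molecules, by 4.8 kcal/mol; both barriers are in electronic energy in the gas phase.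

And if the basis set stays and the functional changes? The first candidate yields a 23.4 kcal/mol barrier at PBE0-D3(BJ)/def2-TZVP//B3LYP-D3(BJ)/def2-SVP in the gas phase, in electronic energy, above the separated molecules. Its figure for the step is a reaction energy of -27.4 kcal/mol at PBE0-D3(BJ)/def2-TZVP//B3LYP-D3(BJ)/def2-SVP in the gas phase, in electronic energy, between the separate, relaxed molecules of the two sides. Set against B3LYP-D3(BJ)/def2-SVP, PBE0-D3(BJ)/def2-TZVP//B3LYP-D3(BJ)/def2-SVP raises the barrier, counted from the separated molecules, by 2.5 kcal/mol; both barriers are in electronic energy in the gas phase.

One functional is a thin sample, so the same question goes to the next. Here the calculation gives a 28.1 kcal/mol barrier at ωB97M-V/def2-TZVP//B3LYP-D3(BJ)/def2-SVP in the gas phase, in electronic energy, above the separated molecules. For the step there is a reaction energy of -26.0 kcal/mol at ωB97M-V/def2-TZVP//B3LYP-D3(BJ)/def2-SVP in the gas phase, in electronic energy, between the separate, relaxed molecules of the two sides. Set against B3LYP-D3(BJ)/def2-SVP, ωB97M-V/def2-TZVP//B3LYP-D3(BJ)/def2-SVP raises the barrier, counted from the separated molecules, by 7.2 kcal/mol; both barriers are in electronic energy in the gas phase.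

Another functional on that basis set remains to be checked. It yields a 29.6 kcal/mol barrier at ωB97X-D/def2-TZVP//B3LYP-D3(BJ)/def2-SVP in the gas phase, in electronic energy, above the separated molecules. Its figure for the step is a reaction energy of -24.2 kcal/mol at ωB97X-D/def2-TZVP//B3LYP-D3(BJ)/def2-SVP in the gas phase, in electronic energy, between the separate, relaxed molecules of the two sides. Set against B3LYP-D3(BJ)/def2-SVP, ωB97X-D/def2-TZVP//B3LYP-D3(BJ)/def2-SVP raises the barrier, counted from the separated molecules, by 8.7 kcal/mol; both barriers are in electronic energy in the gas phase.

What remains is a level that differs in both functional and basis set. On the same geometries the answer is a 26.3 kcal/mol barrier at M06-2X/6-311+G(d,p)//B3LYP-D3(BJ)/def2-SVP in the gas phase, in electronic energy, above the separated molecules. For the step those geometries give a reaction energy of -27.8 kcal/mol at M06-2X/6-311+G(d,p)//B3LYP-D3(BJ)/def2-SVP in the gas phase, in electronic energy, between the separate, relaxed molecules of the two sides. Set against B3LYP-D3(BJ)/def2-SVP, M06-2X/6-311+G(d,p)//B3LYP-D3(BJ)/def2-SVP raises the barrier, counted from the separated molecules, by 5.4 kcal/mol; both barriers are in electronic energy in the gas phase.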